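`COC(=O)C[C:8](C)([CH3:6])[Se@:5](C)=[O:9]`

Which hydrogen does O9 pull away from `COC(=O)[CH2:10][C:8](C)([CH3:6])[Se@:5](C)=[O:9]`: one on a methyl group at C8, or one on the methylene carbon C10 beside the ester group?

Read the drawing before anything else. C8 carries two methyl groups, the methylene carbon and Se5, and Se5 carries a methyl group and O9. C6 is a methyl carbon bonded to C8 alone, and C10 is bonded to C8 and to the ester carbonyl carbon. Both candidates stand on carbons bonded to C8, so either way a new double bond ends at C8.

The methyl hydrogen path is drawn as `COC(=O)C[C:8](C)([CH3:6])[Se@:5](C)=[O:9]>>COC(=O)C[C:8](C)=[CH2:6].C[Se:5][OH:9]`. On it, H6-O9 forms, H6-C6 breaks, C8-Se5 breaks, Se5-O9 drops to a single bond, and C6-C8 rises to a double bond. The methylene hydrogen path is drawn as `COC(=O)[CH2:10][C:8](C)(C)[Se@:5](C)=[O:9]>>COC(=O)[CH:10]=[C:8](C)C.C[Se:5][OH:9]`. On it, H10-O9 forms, H10-C10 breaks, C8-Se5 breaks, Se5-O9 drops to a single bond, and C10-C8 rises to a double bond. The two paths share the broken bond C8-Se5 and the selenium product `C[Se]O`. They differ in the carbon that gives up its hydrogen and in the ester that results, `C=C(C)CC(=O)OC` on one path and `COC(=O)C=C(C)C` on the other.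

Several things have to be known before anyone names a path, and one convention comes with them: bond orders are Wiberg bond orders in the IAO basis, at B3LYP-D3(BJ)/def2-SVP. What does each transition state look like, how far has each bond come, how high does each barrier stand, and does anything in the geometry go along with the barrier?

Take the methyl hydrogen path. Its saddle point has 1.28 Å for H6-O9 and 1.33 Å for H6-C6 and 2.53 Å for C8-Se5 at the transition state of the methyl hydrogen path. How far has each bond come there? H6-O9 stands at 50% of its change in bond order, H6-C6 stands at 47% of its change in bond order, and C8-Se5 stands at 47% of its change in bond order. Is the transfer of H6 balanced between its two partners? At the transition state of the methyl hydrogen path, H6-O9 and H6-C6 are about equally far along.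

Now the same questions for the methylene hydrogen path. Its transition state is s-cis: the non-reacting carbonyl group on C10 has its oxygen on the same side of its bond to C10 as the forming double bond C10-C8. The optimised structure has 1.26 Å for H10-O9 and 1.36 Å for H10-C10 and 2.33 Å for C8-Se5 at the transition state of the methylene hydrogen path. Bond by bond, H10-O9 stands at 47% of its change in bond order, H10-C10 stands at 49% of its change in bond order, and C8-Se5 stands at 29% of its change in bond order. How do these bonds stand against one another? At the transition state of the methylene hydrogen path, H10-C10 and H10-O9 are about equally far along, and at the transition state of the methylene hydrogen path, H10-O9 is further along than C8-Se5. The remaining pair needs checking as well: at the transition state of the methylene hydrogen path, C8-Se5 is less advanced than H10-C10. And where on its path does each saddle point lie? The transition state is central in both paths.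

Geometry alone leaves the height of each saddle point open. How high do the two barriers stand from the shared reactant? Unless something else is named, barriers are counted from the reactant at its lowest located minimum and given in electronic energy, in the gas phase, at ωB97M-V/def2-TZVP//B3LYP-D3(BJ)/def2-SVP. In the calculation, going from the methyl hydrogen path to the methylene hydrogen path lowers the barrier in electronic energy above the reactant at its lowest located minimum at ωB97M-V/def2-TZVP//B3LYP-D3(BJ)/def2-SVP in the gas phase by 7.4 kcal/mol, from 24.4 kcal/mol to 17.0 kcal/mol. Which path comes out ahead? The methylene hydrogen path is favoured over the methyl hydrogen path, of the paths computed.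

A sceptic next asks what the geometry's own level gives for the same pair. The barrier in electronic energy above the reactant at its lowest located minimum at B3LYP-D3(BJ)/def2-SVP in the gas phase on the methylene hydrogen path, 10.3 kcal/mol, is lower than that on the methyl hydrogen path, 16.6 kcal/mol. Do the two product sides differ as well? The reaction energy in electronic energy between the separate, relaxed molecules of the two sides at ωB97M-V/def2-TZVP//B3LYP-D3(BJ)/def2-SVP in the gas phase on the methylene hydrogen path, -0.4 kcal/mol, is lower than that on the methyl hydrogen path, 3.5 kcal/mol.

What separates the two transition states? The bond to examine is the one both paths break. The share of its change in bond order that C8-Se5 has made at the transition state of the methyl hydrogen path, 47%, is larger than that at the transition state of the methylene hydrogen path, 29%. The distances stand side by side too: C8-Se5 at the transition state of the methyl hydrogen path, 2.53 Å, is longer than that bond at the transition state of the methylene hydrogen path, 2.33 Å.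

And the C8-Se5 distance at the transition state, does it go along with the barrier here?

In this pair the lower barrier in electronic energy above the reactant at its lowest located minimum at ωB97M-V/def2-TZVP//B3LYP-D3(BJ)/def2-SVP in the gas phase goes with the shorter C8-Se5 distance at the transition state.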